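Here is the step as drawn: `C[C:7](=O)[C:3](C)(N)[CH:6](C)C>>C[C:3](N)=[C:6](C)C.C[CH:7]=O`.

Now the bonds. C7-H6 forms. C6-H6 breaks. C3-C7 breaks. C3-C6 rises to a double bond.

I read the atoms off the reactant. C7 is the carbonyl carbon, with a methyl group and its oxygen. C3 carries a methyl group, the amino group, C7 and C6. C6 carries two methyl groups and H6. So H6 travels from C6 to C7, and the molecule splits into two molecules. One product keeps the amino group on C3, now doubly bonded to C6. The other is C7 with its methyl group, its oxygen and the former H6. At the saddle point the reacting atoms C7, H6, C6 and C3 form a ring of four atoms.

I settle the geometry next. The saddle point and the minima on both sides were optimised at B3LYP-D3(BJ)/def2-SVP in the gas phase. B3LYP/def2-SVP and ωB97M-V/def2-TZVP are single points on those geometries.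

Three things are open. What does a change of level do to the barrier? How high is the barrier at each level? What does each level give for the reaction energy?

One line on terms comes here: unless something else is named, an energy here is an electronic energy at B3LYP-D3(BJ)/def2-SVP in the gas phase, and a barrier is counted from the minimum at the reactant end of the path.

I take the shifts ahead of the barriers. I begin with the level that shares its basis set with the geometry's own. In electronic energy in the gas phase, the change from B3LYP-D3(BJ)/def2-SVP to B3LYP/def2-SVP//B3LYP-D3(BJ)/def2-SVP moves the barrier, counted from the minimum at the reactant end of the path, by 0.1 kcal/mol, which counts as about the same. Next I take the level with another functional and another basis set. In electronic energy in the gas phase, the change from B3LYP-D3(BJ)/def2-SVP to ωB97M-V/def2-TZVP//B3LYP-D3(BJ)/def2-SVP raises the barrier, counted from the minimum at the reactant end of the path, by 3.6 kcal/mol.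

Now the heights themselves. I anchor on the geometry's own level, where the calculation has a 67.2 kcal/mol barrier in electronic energy above the minimum at the reactant end of the path at B3LYP-D3(BJ)/def2-SVP in the gas phase. Taking the single points in the same order, I get a 67.3 kcal/mol barrier in electronic energy above the minimum at the reactant end of the path at B3LYP/def2-SVP//B3LYP-D3(BJ)/def2-SVP in the gas phase. The remaining single point brings a 70.8 kcal/mol barrier in electronic energy above the minimum at the reactant end of the path at ωB97M-V/def2-TZVP//B3LYP-D3(BJ)/def2-SVP in the gas phase.

The two ends of the path are still open, and I keep the same order. For the geometry's own level I have a reaction energy in electronic energy between the minima at the two ends of the path at B3LYP-D3(BJ)/def2-SVP in the gas phase that comes to 16.7 kcal/mol. Then I write down a reaction energy in electronic energy between the minima at the two ends of the path at B3LYP/def2-SVP//B3LYP-D3(BJ)/def2-SVP in the gas phase that comes to 15.4 kcal/mol. I close on a reaction energy in electronic energy between the minima at the two ends of the path at ωB97M-V/def2-TZVP//B3LYP-D3(BJ)/def2-SVP in the gas phase that comes to 20.2 kcal/mol.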